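`O=[C:9]1[O:7][CH2:5][CH:8]=[CH:4][C@H:2]1C1CCC1`

Start with the bonds between the labelled atoms C2, C4, C8, C5, O7 and C9 in `O=[C:9]1[O:7][CH2:5][CH:8]=[CH:4][C@H:2]1C1CCC1>>O=[C:9]=[O:7].C1CC(/[CH:2]=[CH:4]\[CH:8]=[CH2:5])C1`. The step drawn here, read from left to right, is a retro-hetero-Diels-Alder loss of carbon dioxide from a 3,6-dihydro-2-pyranone to a diene.

The starting material is a ring of six atoms, read round as C9, O7, C5, C8, C4, C2 and back to C9. C9 is the ester carbon: it carries the carbonyl oxygen outside the ring, has no hydrogen, and is tied to O7 on one side and to C2 on the other. O7 is the ring oxygen, and its other neighbour is C5, a methylene carbon with two hydrogens. C5 is joined to C8, and C8 and C4 share the one carbon-carbon double bond of the ring, with one hydrogen on each. C2 is the stereocentre: it holds one hydrogen, the cyclobutyl group, C4 and C9. The cyclobutyl ring is a bystander as drawn, and none of its bonds takes part.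

Two single bonds break: C2-C9 and C5-O7. These are the two bonds that tie the ester unit to the carbon chain, one on each side of the ring. Nothing new joins atoms that were apart. The bonds already there change order instead: C2-C4 rises to a double bond, C8-C5 rises to a double bond, and C4-C8 drops to a single bond. On the ester side, O7-C9 rises to a double bond, and C9 now stands between two doubly bonded oxygens as carbon dioxide, `O=C=O`. The carbon chain comes away as the open diene `[CH2:5]=[CH:8]/[CH:4]=[CH:2]\C1CCC1`: C5 is its methylene end, C2 bears its hydrogen and the cyclobutyl group and is no longer a stereocentre, and the C2-C4 double bond is drawn cis, with the cyclobutyl group and C8 on the same side. No hydrogen moves in the drawing.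

Electronic energies in the gas phase, barriers from the reactant at its lowest located minimum; both levels on geometries from B3LYP-D3(BJ)/def2-SVP. -3.0 kcal/mol: by so much this step's barrier moves from B3LYP-D3(BJ)/def2-SVP, 43.7 kcal/mol, to B3LYP-D3(BJ)/def2-TZVP, 40.7 kcal/mol. Among the 476 steps of its class computed alike the median move is -2.9 kcal/mol; between -3.5 kcal/mol and -2.3 kcal/mol lie eight of ten: this step lies inside that span. For a next step of this class computed alike: add the class's median to the barrier at B3LYP-D3(BJ)/def2-SVP and allow for 0.6 kcal/mol: so near the sum came to the barrier at B3LYP-D3(BJ)/def2-TZVP in eight of ten or more of these steps. On this step itself 43.7 kcal/mol with the median added gives 40.8 kcal/mol, 0.1 kcal/mol from the 40.7 kcal/mol at B3LYP-D3(BJ)/def2-TZVP: within that allowance. B3LYP-D3(BJ)/def2-TZVP puts this step's barrier too low: on the same geometries ωB97M-V/def2-TZVP gives 49.8 kcal/mol.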